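`CC[C:8]#[N+:6][O-:9].CC[CH:4]=[S:2]`

Notes on one swap in a ring closure. Both reactions start from the same partner, `CC[C:8]#[N+:6][O-:9]`, where C8 carries an ethyl group and is joined to N6, with O9 at the far end. In both, this molecule adds across a carbon-sulfur double bond: C8-S2 forms, O9-C4 forms, S2-C4 drops to a single bond, C8-N6 drops to a double bond, and a ring of five atoms closes.

What varies is the group on C4. The ethyl member is `CC[C:8]#[N+:6][O-:9].CC[CH:4]=[S:2]>>CC[C:8]1=[N:6][O:9][C@H:4](CC)[S:2]1`. The hydrogen member has `[CH2:4]=[S:2]` as its partner, with a hydrogen standing where that ethyl group stood. The swap sits directly on an atom that gains a bond, and the ethyl group on C8 stays put in both.

Open questions for later: what does this swap do to the barrier? What happens at the reacting atoms in each transition state? Where does each step end?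

Convention for these notes: unless something else is named, barriers are counted from the separated molecules and given in electronic energy, in the gas phase, at ωB97M-V/def2-TZVP//B3LYP-D3(BJ)/def2-SVP. Now the swap itself: going from the hydrogen member to the ethyl member raises the barrier in electronic energy above the separated molecules at ωB97M-V/def2-TZVP//B3LYP-D3(BJ)/def2-SVP in the gas phase by 1.4 kcal/mol, from 0.6 kcal/mol to 2.0 kcal/mol.

For everything on bonds and atoms below, charges are IAO charges and bond orders are Wiberg bond orders in the IAO basis, at B3LYP-D3(BJ)/def2-SVP. The group stands on C4, the carbon that meets O9. The bond to open with is O9-C4, and its partner in the same step is C8-S2. How do the two compare in each member? C8-S2 and O9-C4 are about equally far along at the transition state of the hydrogen member. With the ethyl group in place, the calculation has this: at the transition state of the ethyl member, C8-S2 and O9-C4 are about equally far along. Where on the path do these structures sit? The transition state is early in both members. Setting the members side by side, the two members are about the same in the mean share of their change in bond order that the two forming bonds have made, the charge on C8 and the synchronicity, all at the transition state.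

That leaves the charges on the atoms themselves. Start at the carbon that carries the swapped group. The charge on C4 at the transition state of the hydrogen member, -0.32 e, is more negative than that at the transition state of the ethyl member, -0.15 e. Then the other end of the old double bond: the charge on S2 at the transition state of the hydrogen member, -0.07 e, is more positive than that at the transition state of the ethyl member, -0.10 e. The oxygen end of the other partner carries -0.31 e on O9 at the transition state of the hydrogen member, and against that stands -0.33 e on O9 at the transition state of the ethyl member.

Where does the step end? The reaction energy in electronic energy between the separate, relaxed molecules of the two sides at ωB97M-V/def2-TZVP//B3LYP-D3(BJ)/def2-SVP in the gas phase for the hydrogen member, -50.4 kcal/mol, and that for the ethyl member, -49.8 kcal/mol, are about the same.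

One last check on the barriers, with the method used for the geometries: the hydrogen member comes to a barrier of -2.7 kcal/mol in electronic energy above the separated molecules at B3LYP-D3(BJ)/def2-SVP in the gas phase for the hydrogen member. The ethyl member shows a barrier of -1.7 kcal/mol in electronic energy above the separated molecules at B3LYP-D3(BJ)/def2-SVP in the gas phase for the ethyl member.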